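`[BH3-:6][NH3+:4].C[C:1](C)=[N:8]c1ccccc1Cl>>[BH2:6][NH2:4].C[CH:1](C)[NH:8]c1ccccc1Cl`

`[BH3-:6][NH3+:4].COC(=O)C[N:8]=[C:1](C)C>>[BH2:6][NH2:4].COC(=O)C[NH:8][CH:1](C)C`

The two reactions shown share their class: either one, taken from left to right as drawn, is a transfer of two hydrogens from an amine borane to an imine.

The single change between the two structures is the group on N8: a 2-chlorophenyl group in the 2-chlorophenyl member, a (methoxycarbonyl)methyl group in the (methoxycarbonyl)methyl member. The left-hand side of each reaction holds two molecules: the amine borane, with H6 on B6 and H4 on N4, and an imine, with a double bond between C1 and N8. The right-hand side also holds two molecules: one made up of B6, N4 and their remaining hydrogens, and an amine with the former H6 on C1 and the former H4 on N8. In both members, H4-N8 and H6-C1 form, H4-N4 and B6-H6 break, and C1-N8 drops to a single bond. The formal negative charge on B6 and the formal positive charge on N4 are gone on the right-hand side. On each side, the changed group is bonded directly to N8, an atom whose bonds change. In the 2-chlorophenyl member, a ring carbon is the point of attachment to N8, and the chlorine stands on the adjacent ring carbon. In the (methoxycarbonyl)methyl member, a methylene carbon is bonded to N8 and to the carbonyl carbon of the ester group.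

Neither kind of energy has structures of its own: structures and harmonic frequencies are those of B3LYP-D3(BJ)/def2-SVP; neither the level nor the medium changes: each number is a reaction energy at B3LYP-D3(BJ)/def2-SVP in the gas phase; lower means further towards the negative; at 1.0 kcal/mol or less apart, two reaction energies are too close to call; right-hand side less left-hand side, taken between the separate, relaxed molecules of the two sides: that is either member's reaction energy; each free energy is that of ideal gases at 1 atm and 298.15 K.

The 2-chlorophenyl member has a reaction energy of -30.0 kcal/mol in electronic energy, the (methoxycarbonyl)methyl member one of -27.9 kcal/mol; the 2-chlorophenyl member's reaction energy is the lower of the two, by 2.1 kcal/mol.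

The 2-chlorophenyl member's reaction energy in free energy amounts to -27.7 kcal/mol, the (methoxycarbonyl)methyl member's to -25.6 kcal/mol: the 2-chlorophenyl member is lower in reaction energy by 2.1 kcal/mol.

On paper, the (methoxycarbonyl)methyl member's reaction forwards and the 2-chlorophenyl member's backwards add up to an exchange, whose energy is the (methoxycarbonyl)methyl member's reaction energy less the 2-chlorophenyl member's.

As the kind of energy changes, the 2-chlorophenyl member's reaction energy shifts by +2.3 kcal/mol, the (methoxycarbonyl)methyl member's by +2.3 kcal/mol; the difference is +2.1 kcal/mol both times: unchanged to the tenth.

From 125 reactions of this class 151 pairs were formed and counted: signs aside, the median is 2.0 kcal/mol for a reaction energy's shift and 0.4 kcal/mol for a difference's change, and 0.8 kcal/mol bounds the change in eight pairs out of ten; of 95 pairs with a lower member in electronic energy, that member is still the lower in free energy in 83, the other one in none, and the call is too close in 12; that count includes this pair.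

For a pair of the class that was not counted, take the difference as it stands in electronic energy and use that value in free energy: eight pairs out of ten stay within 0.8 kcal/mol; in 83 of the 95 ranked pairs the lower member stays the same; one reaction energy alone shifts by 2.0 kcal/mol in the median, at least double the 0.4 kcal/mol of a difference; agreement between the two settings is counted; the accuracy of the harmonic treatment is a separate matter.

The rule holds exactly here: the difference is the same to the tenth at both settings; the ranking is the same both times: the 2-chlorophenyl member lies lower in electronic energy and in free energy.

How often such an estimate holds was counted on some computed cases of the class; for further cases it may hold less often.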